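A: Here is the step as drawn: `F[C@:1]1(CC2CCC2)[N:9]=[N:4]1>>F[C:1]CC1CCC1.[N:9]#[N:4]`. Two bonds have to break, C1-N9 and C1-N4, and no new bond forms. N9-N4 is drawn double on the left and triple on the right.

B: And what stays on the carbon side?

A: C1 keeps its fluorine and the methylene group that leads to the other ring. The left-hand molecule holds a ring of three atoms and a ring of four.

B: The step drawn here, read from left to right, is a loss of dinitrogen from a diazirine to a carbene. So how high is the saddle point between the two ends? And when someone quotes "the barrier", which kind of energy is meant?

A: Let us fix the convention: what follows is electronic energy at ωB97M-V/def2-TZVP on geometries from B3LYP-D3(BJ)/def2-SVP in the gas phase, with each barrier counted from the reactant at its lowest located minimum, wherever nothing else is named.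

B: Then start with the bare electronic figure.

A: The calculation gives a barrier that comes to 37.0 kcal/mol above the reactant at its lowest located minimum, in electronic energy at ωB97M-V/def2-TZVP//B3LYP-D3(BJ)/def2-SVP in the gas phase.

B: Where does the same saddle point stand once zero-point energy is included?

A: That brings us to a barrier that comes to 34.7 kcal/mol above the reactant at its lowest located minimum, in electronic energy with zero-point energy at ωB97M-V/def2-TZVP//B3LYP-D3(BJ)/def2-SVP in the gas phase.

B: And enthalpy?

A: Here we have a barrier that comes to 34.9 kcal/mol above the reactant at its lowest located minimum, in enthalpy at ωB97M-V/def2-TZVP//B3LYP-D3(BJ)/def2-SVP in the gas phase.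

B: Free energy comes next. What exactly is that quantity?

A: It is the gap between the transition state and the reactant that enters the rate of the step. The harmonic treatment yields a barrier that comes to 34.9 kcal/mol above the reactant at its lowest located minimum, in free energy (harmonic, 1 atm) at ωB97M-V/def2-TZVP//B3LYP-D3(BJ)/def2-SVP in the gas phase.

B: What happens to that figure when the low modes are handled differently?

A: The Grimme treatment of those modes brings a barrier that comes to 34.6 kcal/mol above the reactant at its lowest located minimum, in free energy (low modes after Grimme, 1 atm) at ωB97M-V/def2-TZVP//B3LYP-D3(BJ)/def2-SVP in the gas phase.

B: Now the standard state. What does the molar convention give?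

A: With the Grimme treatment, we reach a barrier that comes to 34.6 kcal/mol above the reactant at its lowest located minimum, in free energy (low modes after Grimme, 1 M) at ωB97M-V/def2-TZVP//B3LYP-D3(BJ)/def2-SVP in the gas phase. Its harmonic counterpart is a barrier that comes to 34.9 kcal/mol above the reactant at its lowest located minimum, in free energy (harmonic, 1 M) at ωB97M-V/def2-TZVP//B3LYP-D3(BJ)/def2-SVP in the gas phase.

B: Where does the step lead, then, once the dinitrogen and the carbene stand at the far end?

A: The path ends with a reaction energy of 12.0 kcal/mol between the minima at the two ends of the path, in electronic energy at B3LYP-D3(BJ)/def2-SVP in the gas phase. It also carries a reaction energy of 6.8 kcal/mol between the minima at the two ends of the path, in electronic energy at ωB97M-V/def2-TZVP//B3LYP-D3(BJ)/def2-SVP in the gas phase.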